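Student: If a paper quotes a barrier for moving the hydrogen of this oxime from oxygen to nitrogen, how does that number depend on the level named beside it?

Tutor: Let us begin with the structures as drawn. The starting molecule is `C1OC[C:2]1=[N:4][OH:7]`. C2 is a member of a four-membered ring that also holds one oxygen atom and two methylene groups, and both methylene groups are direct neighbours of C2. Outside the ring, C2 carries a double bond to N4. N4 is bonded to O7, and O7 bears the hydrogen H7. The reacting atoms are therefore a short chain hanging off the ring, with the ring oxygen on the opposite corner from C2.

The product is `C1OC[C+:2]1[NH:4][O-:7]`. Read the two drawings side by side: O7-H7 breaks, and N4-H7 forms. O7 and N4 are direct neighbours, so the hydrogen moves from one atom to the atom next to it. As drawn, O7 is left with a negative formal charge and C2 takes a positive one, while N4-C2 drops to a single bond. The ring itself keeps all its bonds.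

Now to your question. All stationary points of this step, the saddle point and the minima on both sides, were optimised once, and the other levels are single points on those structures. A convention is needed before any energy is named: the level is B3LYP-D3(BJ)/def2-SVP in the gas phase and the energies are given in electronic energy, unless something else is named; a barrier is counted from the minimum at the reactant end of the path.

How high is the barrier at the level of the geometries, and what do the other two levels give for the same step? For this hydrogen shift, on the geometries optimised at B3LYP-D3(BJ)/def2-SVP, the saddle point's and those of the minima on both sides, the barrier in electronic energy above the minimum at the reactant end of the path in the gas phase comes to 57.4 kcal/mol at B3LYP-D3(BJ)/def2-SVP, 57.3 kcal/mol at B3LYP/def2-SVP and 59.2 kcal/mol at ωB97M-V/def2-TZVP.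

What does the product cost against the oxime? The level of the geometries yields a 12.6 kcal/mol reaction energy in electronic energy between the minima at the two ends of the path at B3LYP-D3(BJ)/def2-SVP in the gas phase. Next to it stands a 12.7 kcal/mol reaction energy in electronic energy between the minima at the two ends of the path at B3LYP/def2-SVP//B3LYP-D3(BJ)/def2-SVP in the gas phase. The third value is a 16.6 kcal/mol reaction energy in electronic energy between the minima at the two ends of the path at ωB97M-V/def2-TZVP//B3LYP-D3(BJ)/def2-SVP in the gas phase.

What remains is how the barrier differs from the value at the geometry's own level, taken in the same order of levels. To start, going from B3LYP-D3(BJ)/def2-SVP to B3LYP/def2-SVP//B3LYP-D3(BJ)/def2-SVP, in electronic energy in the gas phase, moves the barrier, counted from the minimum at the reactant end of the path, by 0.1 kcal/mol, which counts as about the same. Then, going from B3LYP-D3(BJ)/def2-SVP to ωB97M-V/def2-TZVP//B3LYP-D3(BJ)/def2-SVP, in electronic energy in the gas phase, raises the barrier, counted from the minimum at the reactant end of the path, by 1.8 kcal/mol.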